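The bonds that change open this step between a spirocyclic ketone and an iron pincer hydride: `CC(C)C1=CC[C@H](CO)C12CC[C:8](=[O:4])CC2.[FeH2:3]<-1<-2(<-[C-]#[O+])<-[P](CC[NH:7]1CC[P:1]2(c1ccccc1)c1ccccc1)(c1ccccc1)c1ccccc1>>CC(C)C1=CC[C@H](CO)[C@]12CC[C@H:8]([O-:4])CC2.[FeH+:3]<-1<-2(<-[NH:7](CC[P]1(c1ccccc1)c1ccccc1)CC[P:1]2(c1ccccc1)c1ccccc1)<-[C-]#[O+]`. By the drawing, C8-H3a forms while Fe3-H3a breaks. The drawing shows a hydride transfer from iron to a carbonyl carbon, which gives an ion pair. At the start Fe3 bears carbon monoxide and an amine pincer with two diphenylphosphino arms. Both energies and geometries rest on a neural network potential named OrbMol v2. Hydrides H3b and H3a complete the set of ligands on Fe3, and the central nitrogen N7 bears H7, while each arm reaches its phosphorus through an ethylene bridge. The ketone unit C8-O4 belongs to a cyclohexanone ring, which shares its spiro carbon with a cyclopentene ring carrying an isopropyl group and a hydroxymethyl group.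

The drawing leaves several questions open. Do the ketone and the iron complex stand apart before H3a moves? Where does H3a sit between Fe3 and C8 at the transition state? Does H7 on N7 reach O4 as the transfer proceeds? Does H3a part from Fe3 entirely by the end? What spin state do the computed points carry, and what does the step cost in energy?

The two molecules make up one complex at the start. No bond lengths are given for the start and the end, as too few were checked. At the saddle point C8-H3a stands at 1.54 Å, while Fe3-H3a is 1.65 Å at the saddle point. O4-C8 is 1.26 Å at the transition state. On the amine side, O4···H7 reads 1.74 Å at the saddle point, and at the saddle point N7-H7 comes to 1.04 Å. Around the metal, Fe3-N7 is 2.06 Å at the transition state, and Fe3-P1 is 2.20 Å at the saddle point. Fe3-H3b is 1.53 Å at the saddle. The product drawing places H3a on C8, a negative charge on O4, and a positive charge on Fe3, with H3b kept on the metal. The step ends at an ion pair, in which O4 is held by H7 on N7. At the end H3a still bridges to Fe3, although the drawing gives no bond.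

All three points were calculated with paired spins, as a singlet. OrbMol v2 imitates ωB97M-V/def2-TZVPD; a small network trained at this level on like steps corrected the electronic energies. The electronic energies contain no zero-point energy, and a hydrogen moves in this step. Counting starts at the starting minimum, with gas-phase electronic energy. The forward path crosses an 11.2 kcal/mol barrier. A single arrangement and conformer of the partners was followed, and a lower one may exist. The end lies 10.1 kcal/mol above the start. One barrier of the step, forward or back, lies near the method's error.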